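The groups next to the metal are read first, from this step: `[Rh+2:7]<-1<-2<-3<-4([O:3]C(C(C)(C)C)=[O:5])(<-[cH-]5[cH]4[cH]3[cH]1[cH]25)<-[n:1]1c(-c2scc[cH:4]2)cccc1N1CCNC([NH:2]1)=O>>[Rh+2:7]<-1<-2<-3<-4<-5(<-[O:3]=C([OH:5])C(C)(C)C)(<-[cH]6[cH]4[cH]1[cH]2[cH-]36)[c:4]1c(-c2cccc(N3CCNC(=O)[NH:2]3)[n:1]52)scc1`

In the starting complex Rh7 holds cyclopentadienyl and pivalate, and the pyridine nitrogen N1 completes the set around the metal. Arrows mark atoms through which ligands lend electrons to the metal, and neighbouring carbons with arrows are held side-on as one unit. Though it is not drawn, at the start C4 is in contact with Rh7. The pyridine carries the thiophene, with H4 on C4, on its flank, and on the opposite flank a saturated ring with a carbonyl, where H2 sits on a ring nitrogen. The step is a carbon-hydrogen cleavage at rhodium in which a bound carboxylate takes the hydrogen. In the drawing Rh7-C4 and H4-O5 form while C4-H4 breaks. The system is a singly charged cation, computed without a counterion. OrbMol v2 (a neural network potential) supplied the structures and energies. A blind forecast came first, made from a note on the starting form, the drawing and the kind of step, with no number in view.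

The forecaster took the bare cyclopentadienyl ring to be less electron-rich and less crowded than a permethylated one, which made the cationic centre more electrophilic and tightened its contact with C4. N1 anchored the metal, it reasoned, and held the thiophene beside it, while O5 stayed free as the internal base, somewhat more basic than in a simple acetate thanks to the alkyl group. With the pivalate already held through O3 alone, it saw mainly the rotation of O5 toward H4, the transfer of the proton and some strain from closing the metallacycle, and it judged that the electron-rich C4 would take to the metal readily, which pointed to a modest barrier. At the transition state it pictured the metal-carbon bond nearly formed and the carbon-hydrogen bond clearly stretched, with the proton roughly midway to O5. For the end it counted a strong rhodium-aryl bond, a chelate and neutral pivalic acid held through its carbonyl oxygen, with charge better spread, and it judged the step mildly downhill.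

The calculation gives the geometry first. Rh7-C4 comes to 2.16 Å at the saddle, against 2.43 Å at the start and 2.01 Å at the end. The forecast of 2.19 Å for Rh7-C4 in the transition structure came out 0.03 Å too long. C4-H4 is 1.08 Å at the start and 1.30 Å at the saddle. The guess for C4-H4 in the transition state, 1.36 Å, proved 0.06 Å too long. At the saddle point H4-O5 is 1.32 Å, at the end 0.98 Å. The angle C4-H4-O5 is 174° at the transition state, and the angle O3-Rh7-C4 measures 94° in the transition structure. The pivalic acid formed stays on the metal through O3, and Rh7, C4, N1 and the carbons linking them make up the new metallacycle. Rh7-O3 stands at 2.09 Å in the transition state, against 2.05 Å at the start and 2.14 Å at the end. At the transition state the angle N1-Rh7-C4 is 80°, at the end 79°. The saturated ring stays within reach of the pivalate: at the start H2···O3 is 1.7 Å, at the saddle point 1.8 Å, at the end 1.9 Å.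

OrbMol v2 approximates ωB97M-V/def2-TZVPD, and a small network taught at this level on similar steps corrected its electronic energies. Zero-point energy is left out of the electronic energies, while a hydrogen moves in this step. The scale is gas-phase electronic energy, from the starting form. The calculation places a saddle point 14.1 kcal/mol above the start. The path was followed from one starting conformer. The guess of 10.0 kcal/mol for the barrier came out 4.1 kcal/mol too low. Opening the carboxylate chelate comes before this step and is not in the barrier. Counted from the start, the final form is 7.4 kcal/mol lower. On the end minus the start the forecaster said -5.0 kcal/mol, which is 2.4 kcal/mol too high.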